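Next to the moving part sit a triazole ring, which carries a methyl group, and a benzene ring, which carries a second benzene ring. That second ring is joined at its opposite carbon to a methylene link, which leads to the ring nitrogen of a seven-membered lactam fused to a third benzene ring. The lactam in turn carries an amide side chain ending in a primary amine. The whole molecule is `CC(C)(N)CC(=O)N[C@@H]1CCc2ccccc2N(Cc2cc[c:8](-[c:5]3ccc[cH:2][c:10]3-[c:1]3[n:3]([CH3:7])nc[n:9]3)[cH:4]c2)C1=O`.

The step is the passage of two joined aromatic rings through a common plane. The bond C1-C10 is the axis, and the triazole ring and the first benzene ring turn about it. Start and end carry the same drawing, and each ring keeps all its atoms throughout. Of the four atoms beside the axis, C5 bears an aryl ring, C2 bears a hydrogen, N3 bears a methyl group and N9 is bare. The lactam and its side chain stand at the far end of the chain of rings, and this account stays with the atoms around the axis. The neural network potential OrbMol v2 produced both geometries and energies.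

The drawing leaves several matters open. Which atoms face each other when the rings pass through the plane? How far does the bond C1-C10 turn on either side of that moment? Which contacts are the closest on the two edges? Does the bond C5-C8 stay still? What does the passage cost, and do the two ends differ in energy?

Take the shape first. At the saddle point N3 faces C2 and N9 faces C5. The dihedral angle N3-C1-C10-C5 is 180° in the transition state. In the form it leaves the twist about C1-C10 is about 55°, at the transition state 0°, in the form it reaches about 55°. Each edge of the passage then has its own contact to read. On the edge where N3 faces C2, the closest contact at the transition state is H7···H2 at 2.10 Å, and on the edge where N9 faces C5, the closest contact at the saddle point is N9···C8 at 2.75 Å. The angle C1-C10-C5 reads 121° in the transition structure, against 123° in the form it leaves and 123° in the form it reaches, and C1-C10 is 1.48 Å at all three points. C5-C8 turns as well on the way.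

The potential imitates ωB97M-V with def2-TZVPD. The energies come next, along the same path through the three points. Gas-phase electronic energy is meant, counted from the starting minimum, unless noted. The passage takes a climb of 9.7 kcal/mol in electronic energy to the saddle point and a barrier of 10.4 kcal/mol in free energy at 298 K, Grimme's treatment of low modes. The barrier belongs to one starting conformer. The end minus the start is 0.2 kcal/mol in electronic energy, too little to call one the lower, and in free energy at 298 K, end minus start is 0.4 kcal/mol. The passage with N3 facing C5 was not computed.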